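`O=[C:3]1[CH:2]=[C:8](c2ccncc2)[C@H:6]1F`

C6 carries a fluorine atom and a hydrogen atom and is bonded to the carbonyl carbon C3. Its other ring neighbour, C8, bears a pyridine ring and is double-bonded to C2, which carries a hydrogen atom and is bonded to C3. The ring as drawn has four carbon atoms. The reaction as drawn is `O=[C:3]1[CH:2]=[C:8](c2ccncc2)[C@H:6]1F>>O=[C:3]=[CH:2]/[C:8](c1ccncc1)=[CH:6]/F`. The step drawn here, read from left to right, is an electrocyclic ring opening of a cyclobutenone to a vinylketene. Reading the two sides against each other, C3-C6 breaks and the ring is open. C3-C2 rises to a double bond, C8-C6 rises to a double bond, and C2-C8 drops to a single bond. C3 then carries two double bonds, one to oxygen and one to C2, and C6 keeps its fluorine atom.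

The structures leave the energies open. How high is the saddle point between the two sides, and what is the reaction energy? How far do these numbers differ from one level to the next? The saddle point and the minima on both sides were optimised at B3LYP-D3(BJ)/def2-SVP, and every other level here is a single point on those geometries. What follows is electronic energy at B3LYP-D3(BJ)/def2-SVP in the gas phase wherever nothing else is named, with each barrier counted from the reactant at its lowest located minimum. The ring opening meets a barrier in electronic energy above the reactant at its lowest located minimum at B3LYP-D3(BJ)/def2-SVP in the gas phase that comes to 22.1 kcal/mol. The two sides are linked by a -1.4 kcal/mol reaction energy in electronic energy between the separate, relaxed molecules of the two sides at B3LYP-D3(BJ)/def2-SVP in the gas phase.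

The first single point brings in another functional and another basis set. For the ring opening it gives a barrier in electronic energy above the reactant at its lowest located minimum at M06-2X/6-31G(d)//B3LYP-D3(BJ)/def2-SVP in the gas phase that comes to 25.9 kcal/mol. Beside this stands a 0.9 kcal/mol reaction energy in electronic energy between the separate, relaxed molecules of the two sides at M06-2X/6-31G(d)//B3LYP-D3(BJ)/def2-SVP in the gas phase. Set against B3LYP-D3(BJ)/def2-SVP, M06-2X/6-31G(d)//B3LYP-D3(BJ)/def2-SVP raises the barrier, counted from the reactant at its lowest located minimum, by 3.8 kcal/mol, both in electronic energy in the gas phase.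

The second single point returns to the basis set of the geometry's own level and changes the functional. The ring opening now meets a barrier in electronic energy above the reactant at its lowest located minimum at PBE0-D3(BJ)/def2-SVP//B3LYP-D3(BJ)/def2-SVP in the gas phase that comes to 24.7 kcal/mol. The two sides are linked by a 2.7 kcal/mol reaction energy in electronic energy between the separate, relaxed molecules of the two sides at PBE0-D3(BJ)/def2-SVP//B3LYP-D3(BJ)/def2-SVP in the gas phase. Set against B3LYP-D3(BJ)/def2-SVP, PBE0-D3(BJ)/def2-SVP//B3LYP-D3(BJ)/def2-SVP raises the barrier, counted from the reactant at its lowest located minimum, by 2.5 kcal/mol, both in electronic energy in the gas phase.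

What changes in the last single point is the basis set alone. The ring opening here meets a barrier in electronic energy above the reactant at its lowest located minimum at PBE0-D3(BJ)/def2-TZVP//B3LYP-D3(BJ)/def2-SVP in the gas phase that comes to 24.1 kcal/mol. With it comes a 2.5 kcal/mol reaction energy in electronic energy between the separate, relaxed molecules of the two sides at PBE0-D3(BJ)/def2-TZVP//B3LYP-D3(BJ)/def2-SVP in the gas phase. Set against B3LYP-D3(BJ)/def2-SVP, PBE0-D3(BJ)/def2-TZVP//B3LYP-D3(BJ)/def2-SVP raises the barrier, counted from the reactant at its lowest located minimum, by 2.0 kcal/mol, both in electronic energy in the gas phase.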